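At the reactant end of the path lies a six-membered carbon ring with two double bonds and two saturated ring carbons. The whole change is drawn as `COC(OC)[C:8]1=[CH:7][CH2:10][CH:2]=[CH:1][CH2:5]1>>COC(OC)[c:8]1[cH:7][cH:10][cH:2][cH:1][cH:5]1.[H][H]`. The step drawn here, read from left to right, is a loss of dihydrogen from a cyclohexa-1,4-diene to an arene.

Read the ring in order: C8, C7, C10, C2, C1, C5, and back to C8. C7-C8 and C1-C2 are the double bonds. C10 and C5 are the saturated carbons, each bearing two hydrogens, and they stand opposite each other in the ring, with C7 and C8 on one side and C1 and C2 on the other. C8 carries the side group, a single carbon with one hydrogen and two methoxy groups on it. No bond of the side group changes. Both sides of the arrow hold the same atoms: the ring alone on the left, the arene and one molecule of dihydrogen on the right.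

Of the two hydrogens on C10, H10 is the one that leaves, and of the two on C5, it is H5. So two bonds break, H10-C10 and C5-H5, and one forms, H10-H5. C10 and C5 each keep one hydrogen. One convention for all that comes: the charges are IAO charges and the bond orders are of Wiberg's kind, in the IAO basis. In the arene, C10-C7, C10-C2, C8-C5 and C5-C1, single in the reactant, gain double-bond character, and C7-C8 and C1-C2, double in the reactant, give some of theirs up.

Do H10-C10 and C5-H5 change together, or one after the other? To answer this, take a point on the climb and read the distance between H10 and H5 next to the two bonds that tie them to the ring. Energies are given in electronic energy at B3LYP-D3(BJ)/def2-SVP in the gas phase, unless something else is named, and a barrier is counted from the minimum at the reactant end of the path. At 26% of the stretch of the path in which the bonds change the electronic energy at B3LYP-D3(BJ)/def2-SVP in the gas phase is 43.7 kcal/mol above the minimum at the reactant end of the path, with H10-H5 at 1.19 Å (bond order 0.25), H10-C10 at 1.40 Å (0.62), C5-H5 at 1.39 Å (0.63). The next thing to look at is where each of the two ring-to-hydrogen bonds stands in its own change. H10-C10 reaches half of its change at 35% of the stretch of the path in which the bonds change, and C5-H5 reaches half of its change at 35% of that stretch. Along the path H10-C10 and C5-H5 change together, and along the path the bonds change in one stage.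

Where does the transition state lie on this stretch, and how do the two breaking bonds compare there? The transition state comes at 35% of the stretch of the path in which the bonds change, and judged by how far the bond changes have come, the transition state is central. At the transition state, H10-C10 and C5-H5 are about equally far along.

How high is that saddle point? The calculation gives a barrier of 46.5 kcal/mol in electronic energy above the minimum at the reactant end of the path at B3LYP-D3(BJ)/def2-SVP in the gas phase, next to a barrier of 49.9 kcal/mol in electronic energy above the minimum at the reactant end of the path at ωB97M-V/def2-TZVP//B3LYP-D3(BJ)/def2-SVP in the gas phase.

What do the same three bonds look like once the saddle point is passed? Keep watching the contact H10-H5 and the two bonds to the ring carbons. At 50% of the stretch of the path in which the bonds change the electronic energy at B3LYP-D3(BJ)/def2-SVP in the gas phase is 43.2 kcal/mol above the minimum at the reactant end of the path, with H10-H5 at 0.89 Å (bond order 0.66), H10-C10 at 1.66 Å (0.25), C5-H5 at 1.66 Å (0.26). The point at 50% of that stretch is not the path's end: its energy stands 45.4 kcal/mol above the minimum at the product end of the path. The step as drawn has a -2.2 kcal/mol reaction energy in electronic energy between the minima at the two ends of the path at B3LYP-D3(BJ)/def2-SVP in the gas phase.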